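You asked: when `C=[N+]([O-])C1CC1` meets `C#Cc1cccc(Cl)c1`, which atoms join up, and how high is the barrier each way?

Let us begin with the drawings and take our time over them. In `C1CC1[N+:3](=[CH2:9])[O-:5]` the two reacting ends are C9 and O5, and both hang on N3. C9 is a bare methylene end with no substituent at all. O5 carries the formal negative charge. N3 carries the formal positive charge and the cyclopropyl group. That three-membered ring stands right next to both reacting ends. In `Clc1cccc([C:7]#[CH:4])c1` the triple bond runs between C7 and C4. C7 bears the chlorophenyl ring, and C4 bears only a hydrogen.

Now the fork. Each reacting end needs a partner on the triple bond, and there are two ways to pair them. One way is `C1CC1[N+:3](=[CH2:9])[O-:5].Clc1cccc([C:7]#[CH:4])c1>>Clc1cccc([C:7]2=[CH:4][O:5][N:3](C3CC3)[CH2:9]2)c1`. This is the substituted carbon at carbon path: C9-C7 and O5-C4 form. The other way is `C1CC1[N+:3](=[CH2:9])[O-:5].Clc1cccc([C:7]#[CH:4])c1>>Clc1cccc([C:7]2=[CH:4][CH2:9][N:3](C3CC3)[O:5]2)c1`. This is the substituted carbon at oxygen path: C9-C4 and O5-C7 form. Either way two new bonds form and a ring of five atoms closes in the product. In each product the C9-N3 double bond drops to a single bond, and the C7-C4 triple bond drops to a double bond.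

Before any number, it helps to hear what one would expect from the structures alone. The forecaster mistakenly reasoned that the cyclopropyl group would flank C9 more than O5, though the group sits on N3, which is bonded to both. The forecaster reasoned that bringing C7 and its ring up to C9 would cost more than bringing them up to O5. The forecaster thought that the chlorine would do little to the triple bond. It reasoned that the empty orbital of the first molecule would be largest on C9. It reasoned that the filled orbital of the alkyne would be largest on C4. That pairing should ask for C9-C4, with O5 going to C7. The forecaster judged that both arguments would point the same way, and that the substituted carbon at oxygen path would have the lower barrier. The forecaster guessed a size for the gap as well.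

Now the calculation, and its convention: the level is ωB97M-V/def2-TZVP//B3LYP-D3(BJ)/def2-SVP in the gas phase, the energies are given in electronic energy and a barrier is counted from the separated molecules, unless something else is named. On the order of the two paths, the blind forecast that the substituted carbon at oxygen path would have the lower barrier holds: the barrier in electronic energy above the separated molecules at ωB97M-V/def2-TZVP//B3LYP-D3(BJ)/def2-SVP in the gas phase on the substituted carbon at oxygen path, 12.6 kcal/mol, is lower than that on the substituted carbon at carbon path, 14.1 kcal/mol. The blind forecast of 2.0 kcal/mol for the gap by which the substituted carbon at oxygen path would lie below the other, both barriers taken in electronic energy above the separated molecules at ωB97M-V/def2-TZVP//B3LYP-D3(BJ)/def2-SVP in the gas phase, came out 0.5 kcal/mol too large, which counts as a hit. In the calculation itself, the substituted carbon at oxygen path is favoured over the substituted carbon at carbon path, of the paths computed, and the barrier in electronic energy above the separated molecules at ωB97M-V/def2-TZVP//B3LYP-D3(BJ)/def2-SVP in the gas phase of the substituted carbon at carbon path lies 1.5 kcal/mol above that of the substituted carbon at oxygen path.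

Let us look inside the two transition states, where the reacting atoms form a ring of five atoms on each path. Where the substituted carbon sits at oxygen, the optimised structure has C9-C4 at 2.07 Å and O5-C7 at 2.34 Å at the transition state of the substituted carbon at oxygen path. Where it sits at carbon, the partner structure shows C9-C7 at 2.21 Å and O5-C4 at 2.02 Å at the transition state of the substituted carbon at carbon path. One convention comes in here: by bond order is meant the Wiberg bond order in the IAO basis, at B3LYP-D3(BJ)/def2-SVP. With that in hand, ask how far the forming bonds have come. The mean share of their change in bond order that the two forming bonds have made at the transition state of the substituted carbon at oxygen path, 30%, and that at the transition state of the substituted carbon at carbon path, 33%, are about the same. Along the path as a whole, the transition state is early in both paths.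

Next, set the two forming bonds of each path one against the other. The synchronicity at the transition state of the substituted carbon at carbon path, 0.99, is larger than that at the transition state of the substituted carbon at oxygen path, 0.69. Bond by bond, at the transition state of the substituted carbon at carbon path, O5-C4 and C9-C7 are about equally far along, and at the transition state of the substituted carbon at oxygen path, O5-C7 is less advanced than C9-C4.

Now turn to the two products. Comparing them, the reaction energy in electronic energy between the separate, relaxed molecules of the two sides at ωB97M-V/def2-TZVP//B3LYP-D3(BJ)/def2-SVP in the gas phase on the substituted carbon at oxygen path, -52.6 kcal/mol, is lower than that on the substituted carbon at carbon path, -51.1 kcal/mol. Finally, here is one further pair of barriers to set beside the ones you have already seen. The barrier in electronic energy above the separated molecules at B3LYP-D3(BJ)/def2-SVP in the gas phase on the substituted carbon at carbon path, 9.7 kcal/mol, is higher than that on the substituted carbon at oxygen path, 6.7 kcal/mol.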